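Beside each moving bond sit the groups that meet one another during the turn, and an exam answer starts by reading them off the drawing. The step, each time, is the passage of two joined aromatic rings through a common plane. Each ring at the axis offers its pair of neighbouring atoms, and the turn brings those atoms past one another in pairs. Both energies and geometries were produced by the neural network potential OrbMol v2.

The first molecule is `Oc1cc(ccc1)Cc1[n:1][c:7]2[n:3]([n:5]c(c2c(=O)[nH]1)CC)-[c:4]1[c:6](cc(c[c:8]1[Cl:2])Cl)Cl`, case A, in which N3 of a pyrazole ring fused to a pyrimidinone is bonded to C4 of a chlorinated phenyl ring. Next to the axis of case A, C7 belongs to a fused ring, N5 is bare, C6 bears a chlorine and C8 bears a chlorine. The fused ring carries a hydroxybenzyl group, and an ethyl group sits on the pyrazole carbon next to N5. In the flat form of case A C7 lines up with C8, and N5 with C6. At the transition state the angle between the two ring planes of case A comes to 5°; it is about 75° in the form it leaves and about 85° in the form it reaches. Where C7 of case A passes C8, N1···Cl2 closes to 2.80 Å in the transition structure.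

The second molecule is `[n:12]1[c:10](-[c:13]2[c:14](Cl)cc(Cl)c([N+](=O)[O-])[cH:11]2)[c:16](n2cc(sc21)Cl)C1[C:9](C(OCC)=O)=C(NC(=C1C(=O)OCC)C)C`, case B, in which C10 of an imidazole ring fused to a thiazole is bonded to C13 of a phenyl ring carrying a nitro group. Of the four atoms beside the axis of case B, C16 bears a branched alkyl carbon, N12 is bare, C14 bears a chlorine and C11 bears a hydrogen. That branched carbon is a member of a dihydropyridine ring with ethyl ester groups, and the thiazole ring shares a nitrogen with the imidazole ring. Going through the plane brings C16 of case B past C11 and N12 past C14. The twist about C10-C13 of case B is about 70° in the form it leaves, 2° at the saddle and about 70° in the form it reaches. Where C16 of case B passes C11, C9···H11 closes to 2.44 Å at the saddle point.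

The third molecule is `n1ccn([c:25]1S[c:17]1cnc(C(C)(C)C)[n:18][c:20]1-[c:19]1[c:24]([OH:23])ccc([cH:21]1)Cl)C`, case C, in which C20 of a pyrimidine ring carrying a tert-butyl group is bonded to C19 of a chlorinated phenol ring. Next to the axis of case C, C24 bears a hydroxy group, C21 bears a hydrogen, C17 bears a sulfur substituent and N18 is bare. The sulfur links C17 to C25 of a methylimidazole ring, and the chlorine of the phenol ring stands on the carbon next to C21. In the flat form of case C C17 lines up with C21, and N18 with C24. In the form it leaves the angle between the two ring planes of case C is about 40°, at the transition state 8°, in the form it reaches about 40°. Where C17 of case C passes C21, the nearest approach is C25···H21 at 2.37 Å. The group joined through C24-O23 of case C turns as well.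

How do these barriers rank? Gas-phase electronic energy is meant, counted from the starting minimum. The computation yields a climb of 29.3 kcal/mol to the saddle point for case A and a barrier of 9.3 kcal/mol for case B. Alongside these stands a 4.0 kcal/mol barrier for case C. One starting conformer of each molecule was followed. End minus start of case A comes to 0.6 kcal/mol, and the two count as level. The potential imitates ωB97M-V in def2-TZVPD. The end minus the start of case B is 0.6 kcal/mol, too little to call one the lower. One way over the top was located in each molecule, and more may exist. The end of case C lies 1.5 kcal/mol above the start. The barriers rise in the order case C, case B, case A. On the drawings, case A alone has its phenyl ring chlorinated on both sides of the axis. These are different molecules, so a gap in barrier need not come from the axis alone.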